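`C/[N+:7]([CH2-:5])=[CH:8]/C.C[C:4](C)=[CH:9]OC(F)(F)F`

A student asks: what happens to the barrier of this ring closure when the trifluoromethoxy group on C9 is exchanged for a trifluoromethyl group?

Let us begin with the drawing, before any energy. The trifluoromethoxy member reacts as `C/[N+:7]([CH2-:5])=[CH:8]/C.C[C:4](C)=[CH:9]OC(F)(F)F>>C[N:7]1[CH2:5][C:4](C)(C)[C@H:9](OC(F)(F)F)[C@H:8]1C`. In the dipole `[CH2-:5]/[N+:7](C)=[CH:8]\C`, C5 is a methylene end, N7 carries a methyl group, and C8 carries a methyl group and a hydrogen. In the alkene `C[C:4](C)=[CH:9]OC(F)(F)F`, C4 carries two methyl groups, and C9 carries a hydrogen and the trifluoromethoxy group. The other member has the alkene `C[C:4](C)=[CH:9]C(F)(F)F`, with the trifluoromethyl group on C9, and the same dipole. Two bonds form, C8-C9 and C5-C4, and they close a ring of five atoms. C9-C4 and C8-N7 each drop to a single bond. The change therefore sits on C9 itself, an atom that gains a bond, and C4 stands next to it.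

From the structures alone, one would expect the barrier to hang on how well the alkene accepts electron density from the dipole. The forecaster reasoned that a trifluoromethyl group would pull electron density out of the double bond and have no lone pair to push back. The oxygen of the trifluoromethoxy group should still donate lone pairs into the double bond and work against the attack. The forecaster concluded that the trifluoromethyl member would have the lower barrier. It reasoned that the gap would come from the oxygen's donation alone, since the two groups should pull alike.

Unless something else is named, barriers are counted from the separated molecules and given in electronic energy, in the gas phase, at ωB97M-V/def2-TZVP//B3LYP-D3(BJ)/def2-SVP. The blind forecast that the trifluoromethyl member would have the lower barrier holds: the barrier in electronic energy above the separated molecules at ωB97M-V/def2-TZVP//B3LYP-D3(BJ)/def2-SVP in the gas phase for the trifluoromethoxy member, 3.9 kcal/mol, is higher than that for the trifluoromethyl member, -0.2 kcal/mol. On the size of the gap, the blind forecast of 3.0 kcal/mol for the gap by which the trifluoromethyl member would lie below the other, both barriers taken in electronic energy above the separated molecules at ωB97M-V/def2-TZVP//B3LYP-D3(BJ)/def2-SVP in the gas phase, came out 1.1 kcal/mol too small, which counts as a hit. In the calculation, the barrier in electronic energy above the separated molecules at ωB97M-V/def2-TZVP//B3LYP-D3(BJ)/def2-SVP in the gas phase of the trifluoromethoxy member lies 4.1 kcal/mol above that of the trifluoromethyl member.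

Now let us go through the two transition states, one bond at a time. The bond orders are of Wiberg's kind, in the IAO basis, at B3LYP-D3(BJ)/def2-SVP. The group stands on C9. The bond to look at now is C8-C9. C8-C9 at the transition state of the trifluoromethoxy member, 2.39 Å, is shorter than that bond at the transition state of the trifluoromethyl member, 2.54 Å. Then comes the bond at the other end of the alkene, and the overall progress of the two forming bonds. The two members are about the same in the C5-C4 distance and the mean share of their change in bond order that the two forming bonds have made, all at the transition state.

Next, take each member by itself. Within the trifluoromethoxy member, C8-C9 at the transition state of the trifluoromethoxy member, 2.39 Å, is shorter than C5-C4, 2.47 Å, and C8-C9 and C5-C4 are about equally far along at the transition state of the trifluoromethoxy member. Within the trifluoromethyl member, C5-C4 at the transition state of the trifluoromethyl member, 2.46 Å, is shorter than C8-C9, 2.54 Å.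

How evenly do the two forming bonds change? The synchronicity at the transition state of the trifluoromethoxy member, 1.00, is larger than that at the transition state of the trifluoromethyl member, 0.88. And where on the path do the transition states stand? The transition state is early in both members. At the end of the step, the reaction energy in electronic energy between the separate, relaxed molecules of the two sides at ωB97M-V/def2-TZVP//B3LYP-D3(BJ)/def2-SVP in the gas phase for the trifluoromethyl member, -72.3 kcal/mol, and that for the trifluoromethoxy member, -71.6 kcal/mol, are about the same.

One last question remains for you: how does the C8-C9 distance at the transition state go with the barrier in these two members?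

In this pair the lower barrier in electronic energy above the separated molecules at ωB97M-V/def2-TZVP//B3LYP-D3(BJ)/def2-SVP in the gas phase goes with the longer C8-C9 distance at the transition state.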